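Which bonds change in `N(C[CH:7]=[CH2:9])(C(=O)C)c1c2c3c(c[c:5]1)N(Nc3c1ccccc1n2)CCN(CC)CC>>C(N(CCN1c2c3c(c4ccccc4nc3c3[c:5](c2)[C@H:7]([CH2:9])CN3C(=O)C)N1)CC)C`, and how large is the barrier?

Let us take the bonds one at a time, by their labels. C7-C5 forms: that is the one new bond, and no bond breaks. C9-C7 is drawn double in the reactant, and it falls to a single bond in the product. The drawing shows a five-membered ring closure by an aryl radical on an allyl group.

Now look at what sits on those atoms. C5 is the ring carbon drawn with the unpaired electron, and its neighbour in the ring carries a nitrogen. That nitrogen holds an acetyl group and the allyl group. C7 is the inner alkene carbon of the allyl group, and C9 is its terminal methylene. In the product the unpaired electron is drawn on C9, outside the new ring.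

How long is the double bond on the reactant side? The computed structure shows a C9-C7 length of 1.32 Å at the path's reactant end. The saddle point is the picture to ask about next: how far apart are C7 and C5 there, and how long has C9-C7 become? The calculation shows a C7-C5 distance of 2.29 Å at the saddle point, alongside a C9-C7 distance of 1.35 Å at the saddle point. And what does the picture on the other side look like? The new ring holds a C7-C5 distance of 1.52 Å at the product end, and beside it stands a C9-C7 distance of 1.48 Å at the path's product end.

What does the climb come to, and where does the step finish? For the energies we use the setting: gas-phase electronic energy, with barriers measured from the path's first minimum. The source of structures and energies is OrbMol v2, a neural network potential. The climb comes out as a 4.2 kcal/mol barrier. The step finishes with a reaction energy that comes to -30.0 kcal/mol from the first minimum to the last. One starting conformer stands behind the barrier. The potential imitates ωB97M-V with def2-TZVPD.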